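`Cl[C:5]([CH:9]=[CH2:6])=[CH2:1].CO/[CH:4]=[CH:3]/C=O`

Student: If a paper quotes one barrier for this cycloaddition, how high is it once the level of theory is changed?

Tutor: Start with the ring in which the bonds change. At the saddle point the reacting atoms C1, C5, C9, C6, C4 and C3 form a ring of six, in the exo arrangement, with the diene s-cis. The diene is `Cl[C:5]([CH:9]=[CH2:6])=[CH2:1]`; it carries chlorine on C5, and its two methylene ends are C1 and C6. Its partner is `CO/[CH:4]=[CH:3]/C=O`, with the methoxy group on C4 and the aldehyde group on C3. Read the product `CO[C@@H:4]1[CH2:6][CH:9]=[C:5](Cl)[CH2:1][C@H:3]1C=O` against these two. C6-C4 forms and C1-C3 forms, which gives two new bonds. C9-C5 rises to a double bond. C6-C9 drops to a single bond, C5-C1 drops to a single bond, and C4-C3 drops to a single bond. The whole step is `Cl[C:5]([CH:9]=[CH2:6])=[CH2:1].CO/[CH:4]=[CH:3]/C=O>>CO[C@@H:4]1[CH2:6][CH:9]=[C:5](Cl)[CH2:1][C@H:3]1C=O`.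

The saddle point and the minima on both sides were optimised at B3LYP-D3(BJ)/def2-SVP in the gas phase. The two other levels are single points on those same structures. Two things are then open. What does going to each of the other levels do to the barrier? And how high is the barrier at each of them?

A convention comes before any energy: unless something else is named, an energy here is an electronic energy at B3LYP-D3(BJ)/def2-SVP in the gas phase, and a barrier is counted from the separated molecules.

Take the shifts one level after the other, beginning with the one that shares its functional name with the geometry's own level. Set against B3LYP-D3(BJ)/def2-SVP, B3LYP/6-31G(d)//B3LYP-D3(BJ)/def2-SVP raises the barrier, counted from the separated molecules, by 10.2 kcal/mol, both in electronic energy in the gas phase (this shift includes the effect of dropping the dispersion correction). Then the remaining level: set against B3LYP-D3(BJ)/def2-SVP, ωB97M-V/def2-TZVP//B3LYP-D3(BJ)/def2-SVP raises the barrier, counted from the separated molecules, by 7.1 kcal/mol, both in electronic energy in the gas phase.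

Now the barriers themselves, for this one saddle point and these three levels: keeping the structures of the saddle point and of the minima on both sides as B3LYP-D3(BJ)/def2-SVP gave them, the barrier in electronic energy above the separated molecules in the gas phase is 17.0 kcal/mol at B3LYP-D3(BJ)/def2-SVP, 27.3 kcal/mol at B3LYP/6-31G(d) and 24.2 kcal/mol at ωB97M-V/def2-TZVP.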